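The bonds to make in `N#CC[N:2]=[N+:9]=[N-:5].c1csc([C:6]#[CH:8])c1>>N#CC[n:2]1[n:9][n:5][cH:8][c:6]1-c1cccs1` are N2-C6 and N5-C8. As drawn, from left to right, this step is a 1,3-dipolar cycloaddition of an azide to an alkyne. Both new bonds join an end of the azide to an end of the alkyne. No bond has to break outright. Three bonds stay in place with their order reduced: N2-N9 and N9-N5, both drawn double in the azide, and C6-C8, drawn triple in the alkyne.

The azide is `N#CC[N:2]=[N+:9]=[N-:5]`, a chain of three nitrogens, N2, N9 and N5, with a formal plus charge on the middle atom N9 and a formal minus charge on the terminal atom N5. N2, at the other end of that chain, carries a methylene group, and the methylene carbon carries the cyano group. The cyano group appears unchanged in the product.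

The alkyne is `[CH:8]#[C:6]c1cccs1`. C8 is its terminal carbon and bears a hydrogen. C6 is the inner carbon and bears a thiophene ring, joined through the ring carbon next to sulfur. The thiophene ring also appears unchanged in the product.

The pairing as drawn puts N2, the nitrogen with the substituent, on C6, the carbon with the thiophene ring, and the terminal N5 on C8, the carbon with the hydrogen. The product `N#CC[n:2]1[n:9][n:5][cH:8][c:6]1-c1cccs1` has a new five-membered triazole ring made of N2, N9, N5, C8 and C6. In it N2 bears the cyanomethyl group, C6 the thiophene ring and C8 its hydrogen, so the two substituents stand on neighbouring ring atoms, and the formal charges of the azide are gone.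

On geometries from B3LYP-D3(BJ)/def2-SVP throughout: electronic energies in the gas phase, with barriers from the separated molecules. +3.9 kcal/mol: by so much this step's barrier moves from B3LYP-D3(BJ)/def2-SVP, 11.8 kcal/mol, to B3LYP-D3(BJ)/def2-TZVP, 15.7 kcal/mol. Of its class 125 steps are computed alike: for them that move has a median of +3.6 kcal/mol, and eight of ten lie between +3.0 kcal/mol and +4.8 kcal/mol: this step lies inside that span. Add the class's median to a barrier at B3LYP-D3(BJ)/def2-SVP: in eight of ten or more of these steps the sum lay within 1.2 kcal/mol of the barrier at B3LYP-D3(BJ)/def2-TZVP; on a next step of the class allow for as much. Tried on this step: 15.4 kcal/mol expected, 15.7 kcal/mol found at B3LYP-D3(BJ)/def2-TZVP: off by 0.3 kcal/mol, inside the allowance.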